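`C=C[N:3]=[N+:5]=[N-:4].FC[C:6]#[CH:2]>>C=C[n:3]1[n:5][n:4][cH:2][c:6]1CF`

`C=C[N:3]=[N+:5]=[N-:4].FC(F)(F)C[C:6]#[CH:2]>>C=C[n:3]1[n:5][n:4][cH:2][c:6]1CC(F)(F)F`

As drawn, from left to right, either reaction is a 1,3-dipolar cycloaddition of an azide to an alkyne.

Same in the fluoro member and the trifluoromethyl member: the azide, `C=C[N:3]=[N+:5]=[N-:4]`. It carries a vinyl group on N3, has the positive N5 in the middle of the chain, and ends in the negative N4. Each partner is a terminal alkyne: C2 carries the hydrogen, and C6 carries a methylene carbon. The bond changes are also shared. Two bonds form, N3-C6 and N4-C2, and no bond breaks as drawn. C6 stays joined to C2 and N5 stays joined to N4, both pairs now inside a ring.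

The one change sits on that methylene carbon: a fluorine atom in the fluoro member, a trifluoromethyl group in the trifluoromethyl member. The methylene is bonded directly to C6, so the changed group is one atom away from a reacting atom and stands on none of them.

Each product is a triazole, a five-membered ring of three nitrogens and two carbons. Going round it: N3, N5, N4, C2, C6, then back to N3. The vinyl group stays on N3, C2 keeps its hydrogen, and the methylene with its group stays on C6.

For either member a barrier is the height above the separated molecules; two barriers that lie 1.0 kcal/mol or less apart count as too close to call; the energies in both media rest on the geometries optimised in the gas phase; the kind of energy and the level stay the same throughout: electronic energy, at B3LYP-D3(BJ)/def2-SVP.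

In the gas phase one finds a barrier of 12.7 kcal/mol for the fluoro member and of 13.9 kcal/mol for the trifluoromethyl member; the fluoro member's is the lower by 1.2 kcal/mol.

In a conductor-like polarizable continuum model of acetonitrile the calculation gives 14.2 kcal/mol for the fluoro member and 15.3 kcal/mol for the trifluoromethyl member: the fluoro member has the lower one, by 1.1 kcal/mol.

The change from the gas phase to the conductor-like model of acetonitrile moves the fluoro member's barrier by +1.5 kcal/mol and the trifluoromethyl member's by +1.4 kcal/mol; with its sign, as the trifluoromethyl member's barrier less the fluoro member's, the gap reads +1.2 kcal/mol and then +1.1 kcal/mol: a move of 0.1 kcal/mol.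

Taking the counted pairs of the class together, 420 pairs of 327 reactions, the median size of a barrier's move is 2.0 kcal/mol, that of a gap's move 0.3 kcal/mol; 0.8 kcal/mol or less holds for eight of ten gaps; counted over the 226 pairs whose gap is called in the gas phase: the same order in the conductor-like model of acetonitrile in 185, the other order in none, too close to call in 41; this pair is one of those counted.

As for a further pair of this class, the gap in the conductor-like model of acetonitrile is usually found within 0.8 kcal/mol of the gap in the gas phase; a single barrier is another matter: its median move, 2.0 kcal/mol, is at least twice the gap's, 0.3 kcal/mol; the 0.8 kcal/mol comes from the spread of the gaps' moves and holds nothing of the error of the continuum model.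

For this pair the gap's move is 0.1 kcal/mol: within the 0.8 kcal/mol of eight in ten; the fluoro member has the lower barrier in the gas phase and in the conductor-like model of acetonitrile alike: the order holds.

How often such an estimate holds was counted on some computed cases of the class; for further cases it may hold less often.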